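Take the reaction as drawn: `[Cl:1][C:2][Cl:5].COC(=O)[C:7]1=[CH:4]CCCC1=O>>COC(=O)[C@:7]12C(=O)CCC[C@H:4]1[C@:2]2([Cl:1])[Cl:5]`. As drawn, from left to right, this step is an addition of a singlet carbene to an alkene (cyclopropanation). Which groups sit at the reacting atoms? You have two molecules on the left. In the carbene, C2 carries the chlorine atoms Cl1 and Cl5. The other molecule is a six-membered ring holding a ketone and the double bond C7-C4. A methyl ester group sits on C7, and the ketone's carbonyl carbon is a ring neighbour of C7, which puts two carbonyl groups right beside C7. C4, at the other end of the double bond, carries one hydrogen. What stands on the right? You see one molecule, a six-membered ring fused to a three-membered ring. The new ring consists of C2, C4 and C7, and the edge shared by the two rings is C7-C4. Which bonds are new? C2-C7 forms, and C2-C4 forms. Which bond is gone? As drawn, no pair of atoms parts company: C7-C4 drops to a single bond. The product is drawn with a defined configuration at C7 and at C4. The two reaction energies told here are taken between the separate, relaxed molecules of the two sides, as the product side's energy less the reactant side's; the class is one in which two molecules become one; a single level serves throughout, B3LYP-D3(BJ)/def2-SVP in the gas phase, for geometries and harmonic frequencies too. A correction of +3.7 kcal/mol leads from this step's reaction energy of -65.3 kcal/mol in electronic energy to -61.6 kcal/mol with zero-point energy. Zero-point energy is what vibrations hold even at absolute zero; one molecule made from two has more vibrations than the two had together. Whatever the class, over 22,029 computed steps in which two molecules become one, the largest with 28 non-hydrogen atoms, around a median of +4.5 kcal/mol, four in five of the corrections lie from +3.4 kcal/mol to +5.6 kcal/mol; where no class is known, add 4.5 kcal/mol to the electronic reaction energy and keep a margin of 1.1 kcal/mol. That margin comes from the classes counted, most of them cycloadditions, and holds less often outside them. The 134 steps counted for this class have their median correction at +4.0 kcal/mol, and four in five of the corrections lie between +3.6 kcal/mol and +4.3 kcal/mol; this step lies inside that range. Knowing the class sharpens the estimate: add 4.0 kcal/mol to the electronic reaction energy of a further step to reach the one with zero-point energy, margin 0.4 kcal/mol (how far that range reaches from its median); both margins are on the correction between the two kinds of energy, neither on the level's own error. For this step the count of molecules alone leads to -60.8 kcal/mol, the calculation to -61.6 kcal/mol: a gap of 0.8 kcal/mol, inside the count's margin of 1.1 kcal/mol. With the class known, -65.3 kcal/mol plus 4.0 kcal/mol comes to -61.3 kcal/mol, which leaves 0.3 kcal/mol to the computed -61.6 kcal/mol, inside the class's margin of 0.4 kcal/mol; on this step the class's rule is the closer of the two.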